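What did the forecaster have to go on? It had the drawn structures, the list of bonds that change, the level of theory and the medium. It had no energy, no distance and no bond order from the calculation.

The structures themselves say this much. The reaction is `CC(C)[C:2]#[N+:6][O-:1].C/[CH:4]=[CH:7]/C=O>>CC(C)[C:2]1=[N:6][O:1][C@@H:4](C)[C@@H:7]1C=O`, and partner A is `CC(C)[C:2]#[N+:6][O-:1]`, which bears O1, C2 and N6, and partner B is `C/[CH:4]=[CH:7]/C=O`, which bears C4 and C7. In partner A an isopropyl group sits on C2, and the chain C2, N6, O1 carries a formal positive charge on N6 and a formal negative charge on O1. In partner B a methyl group stands on C4 and a formyl group on C7. C2-C7 forms and O1-C4 forms, so a ring closes, and the product as drawn holds a ring of five atoms with the methyl and formyl groups on neighbouring carbons.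

How high did the forecaster think the barrier would be? The forecaster reasoned that no bond is broken outright, so that the cost should lie in bending partner A and in distorting the alkene of partner B. It expected the joining of two molecules into one to push the free-energy barrier above the electronic one. On those grounds it guessed a value that it thought ordinary for this kind of addition to an alkene bearing both a formyl and a methyl group.

How long did it think the new bonds would be at the saddle point? The forecaster argued that C7 would be the carbon that C2 reaches first. It therefore expected C2-C7 to be the shorter of the two contacts and O1-C4 the longer one.

Where on the path did it put the saddle point? The forecaster reasoned that the addition would release much energy and that both new bonds would still be long against their final lengths. It concluded that the transition state would lie early.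

Now the calculation, starting with geometry. The reacting atoms form a ring of five atoms at the saddle point, and the path runs in one stage. The optimised structure has C2-C7 at 2.22 Å at the transition state. On this carbon-carbon contact, the forecast of 2.20 Å for C2-C7 is 0.02 Å shorter than the calculated value and counts as a hit.

What about the carbon-oxygen contact? The same structure shows O1-C4 at 2.18 Å. The forecast of 2.45 Å for O1-C4 is 0.27 Å longer than the calculated value.

How far have the bonds come? A word on terms: by bond order is meant the Wiberg bond order in the IAO basis, by charge the IAO charge, at B3LYP-D3(BJ)/def2-SVP. By that measure C2-C7 has covered 28% of the way to its product bond order at the transition state, and O1-C4 has covered 30% of the way to its product bond order. Concerning the place of the saddle point on the path, the blind forecast that the transition state would be early holds: the saddle point is early.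

What does it cost each partner to reach this geometry? For the energies a convention is needed: unless something else is named, an energy here is a free energy (harmonic, 1 M) at ωB97M-V/def2-TZVP on geometries from B3LYP-D3(BJ)/def2-SVP in the gas phase, and a barrier is counted from the separated molecules. In the split of the electronic barrier, the electronic distortion energy of partner A at B3LYP-D3(BJ)/def2-SVP in the gas phase, 19.8 kcal/mol, is larger than that of partner B, 5.2 kcal/mol. Against this cost stands an electronic interaction energy of -20.5 kcal/mol between the two distorted partners at the transition state at B3LYP-D3(BJ)/def2-SVP in the gas phase.

What remains is the height of the barrier. In the calculation the addition has a 20.7 kcal/mol barrier in free energy (harmonic, 1 M) above the separated molecules at ωB97M-V/def2-TZVP//B3LYP-D3(BJ)/def2-SVP in the gas phase. Set against that number, the blind forecast of 25.0 kcal/mol for the barrier in free energy (harmonic, 1 M) above the separated molecules at ωB97M-V/def2-TZVP//B3LYP-D3(BJ)/def2-SVP in the gas phase lies 4.3 kcal/mol over the calculated value.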